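`c1ccc(O[C@@H:8]2[N:3]=[CH:5][CH2:4]2)cc1>>c1ccc(O/[CH:8]=[N:3]/[CH:5]=[CH2:4])cc1`

`Fc1ccc([C@@H:8]2[CH2:4][CH:5]=[N:3]2)cc1>>Fc1ccc(/[CH:8]=[N:3]/[CH:5]=[CH2:4])cc1`

As drawn, from left to right, either reaction is a four-electron ring opening of a 1-azetine.

What stays the same in both reactions is the reacting core. Each reactant is a four-membered ring holding one nitrogen atom. In the phenoxy member and in the 4-fluorophenyl member alike, N3 carries a double bond to C5, C5 is joined to the methylene carbon C4, C4 is joined to C8, and C8 is joined back to N3. One bond breaks, C4-C8, and the ring opens there; no new connection between atoms forms. In the same step N3-C8 rises to a double bond, C4-C5 rises to a double bond, and C5-N3 drops to a single bond. C8 carries one hydrogen and one further group, and this group is what differs between the two reactions. In the phenoxy member it is a phenyl ring bound through oxygen, so an oxygen atom stands directly on C8. In the 4-fluorophenyl member a ring carbon stands directly on C8, with fluorine at the ring position opposite that carbon. In both members the group therefore sits on an atom that loses a bond. Each product is an open chain running through C8, N3, C5 and C4, with C4 as a methylene end and the group still on C8.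

One set of geometries, from the gas phase, serves both media; a barrier means, for both members, the height above the reactant at its lowest located minimum; electronic energy and the level B3LYP-D3(BJ)/def2-SVP hold for every barrier here; gaps of 1.0 kcal/mol or less are left uncalled.

In the gas phase, the phenoxy member has a barrier of 24.1 kcal/mol and the 4-fluorophenyl member one of 25.5 kcal/mol: the two lie 1.4 kcal/mol apart, and the phenoxy member has the lower barrier.

In a conductor-like polarizable continuum model of toluene the barrier is 24.9 kcal/mol for the phenoxy member and 25.7 kcal/mol for the 4-fluorophenyl member; the gap, 0.8 kcal/mol, is too close to call.

The phenoxy member's barrier moves by +0.8 kcal/mol from the gas phase to the conductor-like model of toluene, the 4-fluorophenyl member's by +0.2 kcal/mol; the 4-fluorophenyl member's barrier less the phenoxy member's makes a gap of +1.4 kcal/mol before the change and of +0.8 kcal/mol after, a move of 0.6 kcal/mol.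

Across 399 counted pairs of 336 reactions in this class, 0.2 kcal/mol is the median size of a barrier's move and 0.2 kcal/mol that of a gap's; eight of ten gaps move by 0.5 kcal/mol or less; of the 266 pairs whose gap is called in the gas phase, the order is kept in the conductor-like model of toluene by 256, turned round by none and too close to call for 10; this pair is one of those counted.

With a further pair of the class in view, what the gap is in the gas phase serves as the estimate in the conductor-like model of toluene, and 0.5 kcal/mol is what eight of ten keep within; a barrier by itself moves by 0.2 kcal/mol in the median, no further than a gap (0.2 kcal/mol); these numbers are on the change of medium alone, not on how true the continuum model is.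

For this pair the gap's move is 0.6 kcal/mol: beyond the 0.5 kcal/mol of eight in ten; the pair's order, called in the gas phase, comes too close to call in the conductor-like model of toluene.

How often such an estimate holds was counted on some computed cases of the class; for further cases it may hold less often.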